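Start from the drawing: `[CH2:1]=[S+:9][O-:2].O=C/[CH:5]=[CH:7]/C(F)(F)F>>O=C[C@H:5]1[O:2][S:9][CH2:1][C@@H:7]1C(F)(F)F`. On the alkene, C5 carries the formyl group and C7 carries the trifluoromethyl group. In the other partner, S9 is bonded to both the methylene carbon C1 and O2, with a formal positive charge on S9 and a formal negative charge on O2. The product has two new bonds, C1-C7 and O2-C5, and a ring of five atoms: C5, O2, S9, C1 and C7. The step drawn here, read from left to right, is a 1,3-dipolar cycloaddition of a sulfine (a thiocarbonyl oxide) to an alkene. The saddle point on this path is exo, with the formyl group s-cis to the reacting C5-C7 double bond.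

A sceptic wants to know what "the barrier" of this saddle point refers to. Which kind of energy is meant? At which level of theory? Each question needs its own number, and the convention has to come before any of them: unless something else is named, an energy here is an electronic energy at ωB97M-V/def2-TZVP on geometries from B3LYP-D3(BJ)/def2-SVP in the gas phase, and a barrier is counted from the separated molecules. On that footing, the calculation arrives at a 14.8 kcal/mol barrier in electronic energy above the separated molecules at ωB97M-V/def2-TZVP//B3LYP-D3(BJ)/def2-SVP in the gas phase.

Is a bare electronic energy the number to quote? Zero-point energy brings a 16.6 kcal/mol barrier in electronic energy with zero-point energy above the separated molecules at ωB97M-V/def2-TZVP//B3LYP-D3(BJ)/def2-SVP in the gas phase. And what of enthalpy? That kind of energy gives a 15.8 kcal/mol barrier in enthalpy above the separated molecules at ωB97M-V/def2-TZVP//B3LYP-D3(BJ)/def2-SVP in the gas phase.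

Free energy needs two further statements: the treatment of low modes and the standard state. The harmonic treatment gives a 29.7 kcal/mol barrier in free energy (harmonic, 1 atm) above the separated molecules at ωB97M-V/def2-TZVP//B3LYP-D3(BJ)/def2-SVP in the gas phase. The treatment of low modes after Grimme gives a 30.0 kcal/mol barrier in free energy (low modes after Grimme, 1 atm) above the separated molecules at ωB97M-V/def2-TZVP//B3LYP-D3(BJ)/def2-SVP in the gas phase. What remains is the standard state, which fixes the concentration at which each dissolved species is counted, so a free energy refers to that stated concentration. The harmonic figure for the molar state is a 27.8 kcal/mol barrier in free energy (harmonic, 1 M) above the separated molecules at ωB97M-V/def2-TZVP//B3LYP-D3(BJ)/def2-SVP in the gas phase. With low modes after Grimme, the molar state gives a 28.1 kcal/mol barrier in free energy (low modes after Grimme, 1 M) above the separated molecules at ωB97M-V/def2-TZVP//B3LYP-D3(BJ)/def2-SVP in the gas phase.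

One level has carried all of this so far. What do other levels give on the same geometries? With the saddle point and the minima on both sides kept as optimised at B3LYP-D3(BJ)/def2-SVP, the barrier in electronic energy above the separated molecules in the gas phase comes to 2.3 kcal/mol at B3LYP-D3(BJ)/def2-SVP, 12.2 kcal/mol at B3LYP-D3(BJ)/def2-TZVP, 8.0 kcal/mol at M06-2X/6-311+G(d,p), 5.5 kcal/mol at M06-2X/6-31G(d) and 14.8 kcal/mol at ωB97M-V/def2-TZVP.

How far does each stand from the level that produced the geometries? Going from B3LYP-D3(BJ)/def2-SVP to B3LYP-D3(BJ)/def2-TZVP//B3LYP-D3(BJ)/def2-SVP, in electronic energy in the gas phase, raises the barrier, counted from the separated molecules, by 9.9 kcal/mol. Next, going from B3LYP-D3(BJ)/def2-SVP to M06-2X/6-311+G(d,p)//B3LYP-D3(BJ)/def2-SVP, in electronic energy in the gas phase, raises the barrier, counted from the separated molecules, by 5.7 kcal/mol. Likewise, going from B3LYP-D3(BJ)/def2-SVP to M06-2X/6-31G(d)//B3LYP-D3(BJ)/def2-SVP, in electronic energy in the gas phase, raises the barrier, counted from the separated molecules, by 3.3 kcal/mol.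

Where does the step lead? The path ends with a reaction energy in electronic energy between the minima at the two ends of the path at B3LYP-D3(BJ)/def2-SVP in the gas phase that comes to -36.6 kcal/mol. The same path shows a reaction energy in electronic energy between the minima at the two ends of the path at ωB97M-V/def2-TZVP//B3LYP-D3(BJ)/def2-SVP in the gas phase that comes to -32.0 kcal/mol.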